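`[CH3:9][OH:6].C/[N:1]=[CH:3]/c1ccoc1`

H9-C3 and H6-N1 form, H9-C9 and O6-H6 break: that is the bond list for `[CH3:9][OH:6].C/[N:1]=[CH:3]/c1ccoc1>>[CH2:9]=[O:6].C[NH:1][CH2:3]c1ccoc1`. On the left stand methanol, `CO`, and the imine `C/N=C/c1ccoc1`. On the right stand formaldehyde, `C=O`, and the secondary amine `CNCc1ccoc1`. The step drawn here, read from left to right, is an uncatalysed transfer of two hydrogens from an alcohol to an imine.

Go through it molecule by molecule. Methanol has just two non-hydrogen atoms, C9 and O6, joined by a single bond. C9 carries three hydrogens, and H9 is one of them. O6 carries one hydrogen, H6. C9 has no substituent apart from its hydrogens and O6, so both hydrogens that move leave from neighbouring atoms of this one small molecule. C9-O6 rises to a double bond, and what remains on the right is formaldehyde, with the two unnamed hydrogens still on C9.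

Now the imine. C3 and N1 are joined by a double bond. N1 carries a methyl group and no hydrogen. C3 carries one hydrogen and the furan group, with no atom between C3 and the ring. The furan ring has five atoms, four carbons and one oxygen. The ring carbon attached to C3 is not itself bonded to the ring oxygen: one ring carbon stands between them.

Next, where each hydrogen goes. H9 moves from C9 to C3, carbon to carbon. H6 moves from O6 to N1, oxygen to nitrogen. C3-N1 drops to a single bond. In the amine, C3 has two hydrogens, the former H9 among them, plus the furan group and N1. N1 has the methyl group, C3 and the former H6.

The methyl group and the furan group come through unchanged, and none of their bonds is on the list. All four molecules are neutral as drawn, with no formal charges. Count for the same step: two bonds form, two bonds break, and two more change order between carbon and a heteroatom. Methanol gives up two hydrogens, and the imine takes up those same two.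

How far a bond has come means the share that it has made of its change in Wiberg bond order between the path's two ends; energies are electronic, at B3LYP-D3(BJ)/def2-SVP, in the gas phase, counted from the complex of the two partners. 36.2 kcal/mol is the barrier, +10.2 kcal/mol the reaction energy. At the saddle point H9-C3 measures 1.53 Å (bond order 0.33), H6-N1 measures 1.10 Å (bond order 0.67), H9-C9 measures 1.29 Å (bond order 0.58) and O6-H6 measures 1.47 Å (bond order 0.22). There the four forming and breaking bonds have come 55% of their way on the mean; in its class, 92 steps computed alike, the median is 51% and eight of ten lie between 49% and 56%: this step lies at the upper edge of that span, within a point of its end. Of these steps the half with a reaction energy of +4.0 kcal/mol or under has its saddle points at a median of 50%, the other half at 54%: in this class the bonds have come less far at the saddle points of the steps with the lower reaction energies; this step is of the half with the higher reaction energies. Three classes, computed alike and ordered by their median reaction energies, each with that median and, behind it, the median of how far the bonds have come at its saddle points: a 1,3-dipolar cycloaddition of a nitrile ylide to a nitrile, 33 steps: -57.3 kcal/mol, 23%; a [2,3]-sigmatropic rearrangement of an allylic sulfoxide or selenoxide (the Mislow-Evans type), 97 steps: -10.3 kcal/mol, 45%; this step's class, 92 steps: +4.0 kcal/mol, 51%. On a next step of this step's class allow for 5 points to either side of the class's median: eight of ten or more of its steps lie within that; less far the lower that next step's reaction energy. At the more reliable ωB97M-V/def2-TZVP the median reaction energy for the [2,3]-sigmatropic rearrangement of an allylic sulfoxide or selenoxide would be about -1 kcal/mol in place of -10.3 kcal/mol. In solution an allylic sulfoxide is as a rule more stable than its sulfenate, so that rearrangement usually runs slightly uphill.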